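Which bonds have to be made and broken between the labelled atoms is read from the step as drawn: `O=[N+]([O-])c1ccc(-[c:10]2[n:9][n:3][cH:2][n:5][n:6]2)cc1.[CH:4]#[CH:7]>>O=[N+]([O-])c1ccc([C@@:10]23[N:9]=[N:3][C@@H:2]([N:5]=[N:6]2)[CH:7]=[CH:4]3)cc1`. As drawn, from left to right, this step is a Diels-Alder reaction of an azine with an alkyne. On the left stand two molecules. The azine `O=[N+]([O-])c1ccc(-[c:10]2[n:9][n:3][cH:2][n:5][n:6]2)cc1` is a six-membered ring of four nitrogen atoms and two carbon atoms, and the alkyne `[CH:4]#[CH:7]` is acetylene, two carbon atoms joined by a triple bond. On the right stands one molecule, the bicyclic product `O=[N+]([O-])c1ccc([C@:10]23[CH:4]=[CH:7][C@H:2]([N:5]=[N:6]2)[N:3]=[N:9]3)cc1`. Two bonds form: C10-C4 joins one ring carbon of the azine to one alkyne carbon, and C2-C7 joins the other ring carbon to the other alkyne carbon. C10 and C2 lie opposite each other in the azine ring, with two nitrogen atoms between them on each side. C10 carries the aryl group, a phenyl ring with a nitro group para to the point of attachment; C2 carries one hydrogen atom. C4 and C7 each carry one hydrogen atom. No bond is gone from the drawing: beyond the two new bonds, what changes is bond multiplicity. C4-C7, a triple bond on the left, drops to a double bond. N9-N3 rises to a double bond, and N6-N5 rises to a double bond. C10-N9, C10-N6, N3-C2 and N5-C2 each drop to a single bond. In the product, C10 and C2 are bridgeheads linked by three two-atom bridges: N9-N3, N6-N5 and C4-C7. The class is one in which two molecules become one; geometries, harmonic frequencies and energies are all computed at B3LYP-D3(BJ)/def2-SVP in the gas phase; each reaction energy is the difference between the separate, relaxed molecules of the two sides: what the product side has, less what the reactant side has; free energies are for ideal gases at 298.15 K, each species at 1 atm; the entropy term of a correction is minus that temperature times the change of entropy, so a loss of entropy gives it a plus sign. This step's reaction energy is -38.1 kcal/mol in electronic energy and -24.3 kcal/mol in free energy: a correction of +13.8 kcal/mol. By itself the entropy term is +11.7 kcal/mol: of two molecules' translation and rotation only one molecule's is left in the product; beside the entropy term stands +2.1 kcal/mol of zero-point energy and thermal enthalpy. Leaving the class aside and counting all 30,148 computed steps in which two molecules become one, none larger than 28 non-hydrogen atoms, the correction has a median of +18.1 kcal/mol, and four in five lie between +16.0 kcal/mol and +19.8 kcal/mol; for a step whose class is not counted, that gives the rule by the count of molecules: electronic reaction energy plus 18.1 kcal/mol, margin 2.1 kcal/mol. The margin is too narrow for some kinds of joining, though, whose correction is only about 15 kcal/mol. Among 182 counted steps of this class the median correction is +17.7 kcal/mol; +15.7 kcal/mol to +19.3 kcal/mol holds four in five; this step lies under that range. For a further step of the class: add 17.7 kcal/mol to its electronic reaction energy to obtain the one in free energy; margin 2.0 kcal/mol, which is that range's greatest distance from the median and holds at least four in five of the counted corrections; the margins told here describe the correction's spread, not the reaction energy's accuracy. For this step the count of molecules alone leads to -20.0 kcal/mol, the calculation to -24.3 kcal/mol: a gap of 4.3 kcal/mol, outside the count's margin of 2.1 kcal/mol. The class's rule yields -38.1 kcal/mol plus 17.7 kcal/mol, that is -20.4 kcal/mol, and leaves 3.9 kcal/mol to the computed -24.3 kcal/mol: outside the class's margin of 2.0 kcal/mol; of the two the class's rule lands nearer.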